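In `[N-:8]=[N+:1]=[O:3].COB(OC)[C:2]#[CH:6]>>COB(OC)[c:2]1[o:3][n:1][n:8][cH:6]1`, which bonds have to be made and broken between O3, C2, N8 and C6?

As drawn, from left to right, this step is a 1,3-dipolar cycloaddition of nitrous oxide to an alkyne.

Two bonds form, O3-C2 and N8-C6. O3-N1 drops to a single bond, and C2-C6 drops to a double bond.

What are the two molecules that meet? Nitrous oxide, `[N-:8]=[N+:1]=[O:3]`, is a chain of three atoms with N1 in the middle and a double bond on each side of it. N1 bears a formal positive charge, the end atom N8 a formal negative charge, and O3 is the other end. The alkyne, `COB(OC)[C:2]#[CH:6]`, has its triple bond between C2 and C6.

What sits at the two carbons? C2 bears a boron atom, and that boron bears two methoxy groups. C6 bears one hydrogen.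

What does the product look like? In `COB(OC)[c:2]1[o:3][n:1][n:8][cH:6]1` the atoms O3, N1, N8, C6 and C2 stand in that order in a ring of five atoms, with the two nitrogens adjacent and the oxygen between N1 and C2. The drawing of this ring shows no formal charge.

Barriers are heights above the separated molecules; the barriers told here are electronic energies, all at B3LYP-D3(BJ)/def2-SVP; every structure stays as optimised in the gas phase; a solvent model changes the energy alone. In the gas phase this step's barrier is 21.0 kcal/mol; in a conductor-like polarizable continuum model of acetonitrile it is 23.1 kcal/mol: a change of +2.1 kcal/mol. Taking the 119 counted steps of the class together, the median shift of the barrier is +1.8 kcal/mol; eight of ten lie between +1.4 kcal/mol and +2.3 kcal/mol; this step belongs to those counted and lies within that span. If a further step of this class is in question, its barrier in the gas phase plus 1.8 kcal/mol stands for the one in the conductor-like model of acetonitrile; the margin that goes with the estimate is 0.5 kcal/mol (so far does the span reach from its median); the margin is on the shift alone, not on how true the continuum model is. Carried out on this step, the rule gives 21.0 kcal/mol plus 1.8 kcal/mol, that is 22.8 kcal/mol; in the conductor-like model of acetonitrile the calculation finds 23.1 kcal/mol; the two lie 0.3 kcal/mol apart, inside the margin; the barrier in the gas phase, left as it is, lies 2.1 kcal/mol from the value computed in the conductor-like model of acetonitrile.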